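`[CH:4]#[N+:1][CH2-:3].CCCC[C:5]#[CH:6]>>CCCC[C:5]1=[CH:6][CH2:3][N:1]=[CH:4]1`

`[CH:4]#[N+:1][CH2-:3].c1ccc(CC[C:5]#[CH:6])cc1>>c1ccc(CC[C:5]2=[CH:6][CH2:3][N:1]=[CH:4]2)cc1`

Taken from left to right as drawn, the one reaction is a 1,3-dipolar cycloaddition of a nitrile ylide to an alkyne and so is the other.

The propyl member and the benzyl member have the same nitrile ylide on the left-hand side. In it, C4 carries one hydrogen and is triply bonded to N1, and N1 is singly bonded to C3, a methylene end; N1 bears a formal positive charge and C3 a formal negative charge. The second molecule on the left-hand side of each member is a terminal alkyne, with a hydrogen on C6 and a carbon chain on C5. The right-hand side of each member is one molecule with a five-membered ring. Its ring atoms, in sequence, are C5, C6, C3, N1 and C4. The right-hand side has two bonds that the left-hand side has not: C4-C5 and C3-C6. No connection between two atoms is gone. C5-C6 is a triple bond on the left-hand side and a double bond on the right-hand side, the carbon-nitrogen triple bond of the ylide is a double bond on the right-hand side, and the formal charges are absent there. The one changed group is a propyl group in the propyl member and a benzyl group in the benzyl member. On both sides of each reaction, this group is bonded to a methylene carbon that is itself bonded to C5, with that one carbon between the group and C5.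

The structures of reactants and products were optimised once, in the gas phase, and both media use them; a reaction energy is, for both members, the difference between the separate, relaxed molecules of the two sides, left-hand side subtracted from right-hand side; two reaction energies within 1.0 kcal/mol of each other are too close to call; otherwise the more negative one is named as the lower; the level B3LYP-D3(BJ)/def2-SVP and electronic energy are common to the four reaction energies.

The propyl member's reaction energy in the gas phase amounts to -91.5 kcal/mol, the benzyl member's to -92.8 kcal/mol; the benzyl member's reaction energy is the lower of the two, by 1.3 kcal/mol.

In a conductor-like polarizable continuum model of toluene the reaction energy of the propyl member is -90.8 kcal/mol and that of the benzyl member -91.9 kcal/mol, so that the benzyl member lies 1.1 kcal/mol lower.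

The benzyl member's reaction energy less the propyl member's equals the energy of an exchange on paper, in which the benzyl member's reaction runs forwards and the propyl member's backwards.

The step from the gas phase to the conductor-like model of toluene changes the reaction energy of the propyl member by +0.7 kcal/mol and that of the benzyl member by +0.9 kcal/mol: the difference goes from -1.3 kcal/mol to -1.1 kcal/mol, a change of 0.2 kcal/mol.

For 175 pairs from 187 reactions of the class, a reaction energy shifts by 0.6 kcal/mol in the median, a difference by 0.2 kcal/mol (sizes only); eight in ten differences change by 0.3 kcal/mol at most; of 99 pairs with a lower member in the gas phase, that member is still the lower in the conductor-like model of toluene in 93, the other one in none, and the call is too close in 6; this pair is part of that count.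

Given a further pair from this class, the difference in the conductor-like model of toluene can be put equal to the one in the gas phase, a rule that is off by 0.3 kcal/mol or less eight times out of ten; in 93 of the 99 ranked pairs the lower member stays the same; single reaction energies are shifted at least twice as much, 0.6 kcal/mol against 0.2 kcal/mol in the median; the 0.3 kcal/mol reflects how the differences scatter, not how accurate the continuum model is.

This pair: a change of 0.2 kcal/mol in the difference, within the 0.3 kcal/mol that covers eight pairs in ten; and the benzyl member keeps the lower reaction energy from the gas phase to the conductor-like model of toluene.

How often such an estimate holds was counted on some computed cases of the class; for further cases it may hold less often.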